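In `COC(=O)[C:1](/[CH:2]=[N:5]/C1CC1)=[N+:9]=[N-:7]>>COC(=O)[c:1]1[cH:2][n:5](C2CC2)[n:7][n:9]1`, the bond that has to be made is N5-N7, and no bond has to be broken outright; C2-C1, N5-C2, C1-N9 and N9-N7 stay in place and change their order. The step drawn here, read from left to right, is a ring closure of an alpha-diazoimine to a 1,2,3-triazole.

The reactant `COC(=O)[C:1](/[CH:2]=[N:5]/C1CC1)=[N+:9]=[N-:7]` is built around C1, which carries three substituents as drawn: the methyl ester group, C2 and the diazo nitrogen N9. N9 bears a formal positive charge and is double-bonded to C1 and to N7. N7 is the terminal nitrogen of the diazo group and bears a formal negative charge. C2 carries one hydrogen and is double-bonded to N5, the imine nitrogen, and N5 carries a cyclopropyl group. Read along the connections, N5, C2, C1, N9 and N7 form an open chain with N5 and N7 at its two ends, so a bond between those ends closes a ring of five atoms. The lone pairs and formal charges of the drawn structures are the only guide here, and the drawn reactant has C2-C1 as a single bond and N5-C2 as a double bond. As the ring closes, C2-C1 gains double-bond character, N5-C2 drops to a single bond, and C1-N9 gives up its drawn double bond of the diazo group to become a ring bond; N9-N7 becomes aromatic but stays double in the Kekulé form. The product `COC(=O)[c:1]1[cH:2][n:5](C2CC2)[n:7][n:9]1` holds the new five-membered ring, in which N5 bears the cyclopropyl group, C1 the ester group and C2 its hydrogen, while N7 and N9 bear no substituent; the formal charges of the diazo group are gone.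

Both barriers are electronic energies in the gas phase, counted from the reactant at its lowest located minimum, on geometries from B3LYP-D3(BJ)/def2-SVP. From B3LYP-D3(BJ)/def2-SVP to B3LYP-D3(BJ)/def2-TZVP this step's barrier goes from 7.9 kcal/mol to 8.9 kcal/mol: by +1.0 kcal/mol. The 64 steps of its class computed alike show +1.0 kcal/mol in the median for that change, eight of ten between +0.4 kcal/mol and +1.3 kcal/mol: this step lies inside that span. For a next step of this class computed alike: add the class's median to the barrier at B3LYP-D3(BJ)/def2-SVP and allow for 0.6 kcal/mol: so near the sum came to the barrier at B3LYP-D3(BJ)/def2-TZVP in eight of ten or more of these steps. On this step itself 7.9 kcal/mol with the median added gives 8.9 kcal/mol, 0.0 kcal/mol from the 8.9 kcal/mol at B3LYP-D3(BJ)/def2-TZVP: within that allowance.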